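Start with the methyl member, `C[C:7](=[CH2:6])/[C:3](C)=[C:2](\N)O>>C[C:7]1=[C:3](C)[C@:2](N)(O)[CH2:6]1`. The chain runs C6, C7, C3, C2. C6 is a bare methylene end, C7 bears a methyl group, C3 bears the group that varies, and C2 bears an amino and a hydroxy group. The hydrogen member is `C[C:7](=[CH2:6])/[CH:3]=[C:2](\N)O>>C[C:7]1=[CH:3][C:2](N)(O)[CH2:6]1`, the same chain with a hydrogen on C3.

Which bonds must change? C2-C6 forms, joining the two ends of the chain into a four-membered ring. C2-C3 drops to a single bond, C7-C6 drops to a single bond, and the bond between C3 and C7 rises to a double bond. At the transition state the reacting atoms form a ring of four atoms in each member.

Where does the varied group sit? C3 takes no part in the new bond. It is the direct neighbour of C2, one of the two atoms that are joined, and it is one end of the double bond drawn in the product ring.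

What would one expect from the structures alone? The forecaster reasoned that a methyl group on C3 would be pressed between the methyl group on C7 and the two groups on C2 in the open chain. It thought that this would push the reactant upward, and that some of this would be released as C2 bends toward the ring. The forecaster also argued that the emerging double bond would carry two alkyl groups in place of one, and that this should stabilise a product-like transition state. Both effects should point the same way, so the methyl member was expected to have the lower barrier. The forecaster judged that the gap should stay small, since C3 would form no bond itself.

A convention is needed at this point: energies are given in electronic energy at ωB97M-V/def2-TZVP//B3LYP-D3(BJ)/def2-SVP in the gas phase, unless something else is named, and a barrier is counted from the minimum at the reactant end of the path. On which member lies below: the blind forecast that the methyl member would have the lower barrier holds: the barrier in electronic energy above the minimum at the reactant end of the path at ωB97M-V/def2-TZVP//B3LYP-D3(BJ)/def2-SVP in the gas phase for the hydrogen member, 45.5 kcal/mol, is higher than that for the methyl member, 42.7 kcal/mol.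

How wide is the separation between the two? In the calculation, the barrier in electronic energy above the minimum at the reactant end of the path at ωB97M-V/def2-TZVP//B3LYP-D3(BJ)/def2-SVP in the gas phase of the methyl member lies 2.8 kcal/mol below that of the hydrogen member. The blind forecast of 2.0 kcal/mol for the gap by which the methyl member would lie below the other, both barriers taken in electronic energy above the minimum at the reactant end of the path at ωB97M-V/def2-TZVP//B3LYP-D3(BJ)/def2-SVP in the gas phase, came out 0.8 kcal/mol too small, which counts as a hit.

What do the two transition states look like? For what follows, bond orders are Wiberg bond orders in the IAO basis and charges are IAO charges, at B3LYP-D3(BJ)/def2-SVP. On the position along the path, the transition state is central in both members. For the new bond and its two ends, the two members are about the same in the share of its change in bond order that C2-C6 has made, the charge on C2 and the charge on C6, all at the transition state.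

Where does each step end? At the product side, the reaction energy in electronic energy between the minima at the two ends of the path at ωB97M-V/def2-TZVP//B3LYP-D3(BJ)/def2-SVP in the gas phase for the hydrogen member, 9.9 kcal/mol, is higher than that for the methyl member, 4.9 kcal/mol.

What do the barriers come to at the level of the geometries? The methyl member has a barrier of 41.7 kcal/mol in electronic energy above the minimum at the reactant end of the path at B3LYP-D3(BJ)/def2-SVP in the gas phase for the methyl member. The hydrogen member has a barrier of 45.4 kcal/mol in electronic energy above the minimum at the reactant end of the path at B3LYP-D3(BJ)/def2-SVP in the gas phase for the hydrogen member.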